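The bonds to break and make can be read off this drawing: `CO[C:4]1=[C:7](c2ncco2)[CH2:9][S:2](=O)(=O)[CH2:1]1>>CO[C:4]([C:7](c1ncco1)=[CH2:9])=[CH2:1].O=[S:2]=O`. C9-S2 and C1-S2 break, and the sulfur leaves with its two oxygens as sulfur dioxide. The starting material is a five-membered ring sulfone with one carbon-carbon double bond in the ring. The four carbons C1, C4, C7 and C9 form an unbroken chain, and S2 joins the two ends of that chain. C1 and C9 are methylene carbons, each bearing two hydrogens and no other group. C4 and C7 are the two carbons of the ring double bond. C4, next to C1, carries a methoxy group through its oxygen. C7, next to C9, carries an oxazole ring, attached through the ring carbon that lies between the oxazole nitrogen and the oxazole oxygen. With the sulfur gone, the ring is open: C9-C7 rises to a double bond, C4-C1 rises to a double bond, and C7-C4 drops to a single bond, which leaves an open-chain diene with methylene ends at C1 and C9.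

We have computed 32 reactions of this reaction's class ourselves and counted them into a card (the numbers of one class's reactions, counted together); as drawn, each of them is a cheletropic loss of sulfur dioxide from a 3-sulfolene to a diene; these reactions all start from a 3,4-disubstituted 3-sulfolene with a methoxy, methoxycarbonyl, phenyl or trifluoromethyl group on a double-bond carbon of the ring; their size: 14 to 20 non-hydrogen atoms in all. From member to member of the card the group on the other double-bond carbon changes. The setting: electronic energy, ωB97M-V/def2-TZVP//B3LYP-D3(BJ)/def2-SVP, the gas phase; a barrier is measured from the minimum at the reactant end of the path. Eight of ten barriers of the card lie between 33.2 kcal/mol and 35.6 kcal/mol; the median is 33.7 kcal/mol. Estimating each member by the median of all the others gives a mean absolute error of 1.3 kcal/mol, and 81% of the members come out within two kcal/mol. This reaction's own estimate, made without it, is 33.6 kcal/mol. This reaction's calculated barrier is 34.3 kcal/mol. This reaction's barrier falls inside the span of eight of ten of the card's barriers. At 0.7 kcal/mol too low, the estimate's miss is smaller than the card's mean error of 1.3 kcal/mol. The card tells the two breaking bonds by their length: in each of its reactions the shorter one and the longer one; at the saddle point, in eight of ten of the card's reactions the shorter breaking bond (C1-S2 here) measures between 2.09 Å and 2.30 Å; the card's estimate is 2.23 Å, the calculated length 2.15 Å; in eight of ten of the card's reactions the longer breaking bond (C9-S2 here) measures between 2.35 Å and 2.45 Å; the card's estimate is 2.40 Å, the calculated length 2.42 Å.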